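Pentafluorophenyl member: `C/[N:9]=[N+:2](\C)[N-:8]c1c(F)c(F)c(F)c(F)c1F.Cl[C:1]#[CH:6]>>C[N:9]1[N:2](C)[N:8](c2c(F)c(F)c(F)c(F)c2F)[C:1](Cl)=[CH:6]1`. 3-chlorophenyl member: `C/[N:9]=[N+:2](\C)[N-:8]c1cccc(Cl)c1.Cl[C:1]#[CH:6]>>C[N:9]1[N:2](C)[N:8](c2cccc(Cl)c2)[C:1](Cl)=[CH:6]1`. One class holds both reactions shown: taken from left to right as drawn, either one is a 1,3-dipolar cycloaddition of an azimine to an alkyne.

One change separates the two drawings: the aryl group on N8 is pentafluorophenyl in the pentafluorophenyl member and 3-chlorophenyl in the 3-chlorophenyl member. The pentafluorophenyl ring carries fluorine on all five free ring carbons; the 3-chlorophenyl ring carries one chlorine, and hydrogen on its other four free ring carbons. Left-hand side, in each member: two separate molecules. One is the open azimine chain N9, N2, N8, with a methyl group on N9, a methyl group on N2, the aryl group on N8, a formal plus charge on N2 and a formal minus charge on N8. The other is the alkyne, with chlorine on C1 and hydrogen on C6. Right-hand side: one molecule, a five-membered ring of N9, N2, N8, C1 and C6, with no formal charges. Two new bonds appear there in both members: N9-C6 and N8-C1. N9-N2 drops to a single bond. C6-C1 is a triple bond on the left and a double bond on the right. The changed group sits directly on N8, an atom whose bonds change, on both sides. On the left N8 is an end of the chain; on the right it is a ring atom bonded to N2 and C1, and C1 bears the chlorine of the alkyne. The fluorines and the chlorine of the aryl ring stand further off, out on that ring.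

Only the kind of energy changes; level and medium stay B3LYP-D3(BJ)/def2-SVP and the gas phase; a reaction energy is, for both members, the difference between the separate, relaxed molecules of the two sides, left-hand side subtracted from right-hand side; two reaction energies within 1.0 kcal/mol of each other are too close to call; otherwise the more negative one is named as the lower; neither kind of energy has structures of its own: structures and harmonic frequencies are those of B3LYP-D3(BJ)/def2-SVP; free energy is meant at 298.15 K, with each molecule as an ideal gas at 1 atm; both reactions join two molecules into one; the entropy lost with the free motion of two molecules enters only the free energy, with a plus sign. In electronic energy the reaction energy of the pentafluorophenyl member is -59.0 kcal/mol and that of the 3-chlorophenyl member -69.8 kcal/mol, so that the 3-chlorophenyl member lies 10.8 kcal/mol lower. The pentafluorophenyl member has a reaction energy of -43.3 kcal/mol in free energy, the 3-chlorophenyl member one of -54.2 kcal/mol: the 3-chlorophenyl member is lower in reaction energy by 10.9 kcal/mol. Subtracting the pentafluorophenyl member's reaction energy from the 3-chlorophenyl member's gives the energy of a formal exchange: the 3-chlorophenyl member's reaction forwards, the pentafluorophenyl member's backwards. From electronic energy to free energy, +15.7 kcal/mol is the shift of the pentafluorophenyl member's reaction energy and +15.6 kcal/mol that of the 3-chlorophenyl member's; the difference was -10.8 kcal/mol and becomes -10.9 kcal/mol: a change of 0.1 kcal/mol. For this class the count runs over 570 pairs, which draw on 377 reactions: this change of the kind of energy shifts a reaction energy by 17.1 kcal/mol and the difference within a pair by 0.7 kcal/mol, median sizes; in eight pairs out of ten the difference changes by at most 1.3 kcal/mol; ranking is possible in electronic energy for 447 pairs: in free energy the ranking comes out the same in 418, opposite in 1, too close to call in 28; that count includes this pair. For a pair of the class that was not counted, estimate the difference in free energy by the one in electronic energy; eight times out of ten the two lie within 1.3 kcal/mol; in 418 of the 447 ranked pairs the lower member stays the same; single reaction energies are shifted at least twice as much, 17.1 kcal/mol against 0.7 kcal/mol in the median; the 1.3 kcal/mol reflects how the differences scatter, not how accurate the harmonic treatment is. This pair's own difference changes by 0.1 kcal/mol between the two settings, within the rule's 1.3 kcal/mol; in electronic energy as in free energy, the lower reaction energy belongs to the 3-chlorophenyl member.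

How often such an estimate holds was counted on some computed cases of the class; for further cases it may hold less often.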